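The alkyne `CCOC(=O)C[C:6]#[CH:3]` ends in C3, which bears one hydrogen. Its other triply bonded carbon, C6, bears a methylene group, and that methylene joins the carbonyl carbon of an ethyl ester. The partner `C[S:2][OH:8]` has S2 between a methyl group and O8, and O8 bears H8. Neither molecule carries a formal charge as drawn.

`CCOC(=O)C[C:6]#[CH:3].C[S:2][OH:8]>>CCOC(=O)C[C:6](=[CH2:3])[S@:2](C)=[O:8]`

As drawn, from left to right, this step is a syn addition of a sulfenic acid to an alkyne over five centres, giving the vinyl sulfoxide.

Which bonds are made and which are lost? Two bonds form and one breaks. The O8-H8 bond breaks. C3-H8 forms at the terminal carbon of the alkyne, and C6-S2 forms at the carbon that bears the methylene group.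

Where do the atoms of the partner end up? H8 and S2 stand on opposite ends of the former triple bond, the former H8 on C3 and S2 on C6.

What is new in the product? C3-C6, triple in the alkyne, is a double bond here, and S2-O8, single in the sulfenic acid, is now drawn as a double bond. C3 now bears two hydrogens and forms a methylene end. C6 now bears S2 in addition to its methylene group. S2 bears the methyl group, O8 as the sulfoxide oxygen and C6, and the product is drawn with one defined configuration at S2.

In the steps of this class two molecules meet at the saddle point; either barrier is a height above the separated molecules; energies, harmonic frequencies and geometries are from B3LYP-D3(BJ)/def2-SVP, each gas ideal, 1 atm, 298.15 K. To reach a free energy of activation the electronic barrier is corrected for zero-point energy, for thermal enthalpy and, through minus the temperature times its change, for entropy. This step's barrier: 3.8 kcal/mol in electronic energy, 16.1 kcal/mol in free energy; the correction is +12.3 kcal/mol. +14.1 kcal/mol is the entropy term by itself: where two molecules moved and turned freely, one unit does so at the saddle point, and the rest has become vibration. Four in five of 338 counted steps of the class show a correction from +9.4 kcal/mol to +12.2 kcal/mol, median +10.7 kcal/mol; this step's correction lies over that range. Adding 10.7 kcal/mol to the electronic barrier of each of these steps gave the one in free energy to within 1.5 kcal/mol in at least four cases in five: the margin to keep. 3.8 kcal/mol plus 10.7 kcal/mol makes 14.5 kcal/mol; computed: 16.1 kcal/mol; the gap, 1.6 kcal/mol, lies outside the margin.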